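Question: for the step `C[CH2:2]C[C@H:6](C)[O:5]N>>C[C@@H:2]1C[C@@H:6]1C.N[OH:5]`, how high is the barrier above the reactant, and where does the transition state lie between the two sides? The saddle point and the energies are the RGD1 data set's: electronic energies at B3LYP-D3/TZVP in the gas phase, each side as the set optimised it, each molecule on its own. The set assigned the saddle point to this reaction with a trained classifier and reports no path followed from it at a DFT level. Bond orders (Wiberg, IAO basis) and IAO charges are ours, at B3LYP-D3(BJ)/def2-SVP on the set's geometries.

Solution. The reactant `C[CH2:2]C[C@H:6](C)[O:5]N` carries an aminooxy group on C6, and one methylene carbon stands between C6 and C2. Comparing the drawn structures, C2-H2 breaks and C6-O5 breaks, while C6-C2 forms and O5-H2 forms. The products are the dimethylcyclopropane `C[C@@H:2]1C[C@@H:6]1C` and hydroxylamine, `N[OH:5]`. The reacting atoms C2, H2, O5 and C6 form a ring of four atoms at the transition state.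

The forecaster reasoned that H2 is not acidic and that it would leave its carbon only with a large stretch. It reasoned that an oxygen attached to nitrogen should be a weak base and that the nitrogen would do little to steady negative charge on O5. The forecaster expected the closing of the small carbon ring to add to the cost. The forecaster therefore expected a carbon-oxygen bond almost gone, a hydrogen closer to oxygen than to carbon, and a barrier beyond practical reach.

The optimised saddle point has 2.06 Å for C6-C2 and 1.41 Å for O5-H2 and 1.26 Å for C2-H2 and 2.69 Å for C6-O5 at the transition state. On the leaving group's bond: the forecast of 2.05 Å for C6-O5 came out 0.64 Å too short. The forecast of 1.25 Å for O5-H2 came out 0.16 Å too short. The guess that the hydrogen would be closer to oxygen than to carbon did not hold. How far has each bond changed? C6-O5 has made 78% of its change in bond order, whereas C6-C2 has made 30% of its change in bond order. For the hydrogen, C2-H2 has made 40% of its change in bond order, and O5-H2 has made 33% of its change in bond order. Over all of them, the four forming and breaking bonds have made 45% of their change in bond order on average, and the saddle point is central.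

Now the energies. The calculation finds a barrier of 82.2 kcal/mol above the reactant. As to that height, the blind forecast of 76.0 kcal/mol for the barrier came out 6.2 kcal/mol too low. The two sides differ by a reaction energy of 22.9 kcal/mol. The back reaction has a reverse barrier of 59.3 kcal/mol above the separate products.

The answer: a barrier of 82.2 kcal/mol above the reactant at B3LYP-D3/TZVP; a central transition state.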